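`Cl[C:8]([CH:5]=[CH2:1])=[CH2:9].O=C[C:3](Cl)=[CH2:4]`

Six carbon atoms, C1, C5, C8, C9, C3 and C4, make up the ring of reacting atoms at the saddle point, which is exo, with the diene s-cis. The diene `[CH2:1]=[CH:5][C:8](=[CH2:9])Cl` carries chlorine on C8 and ends in the methylene carbons C1 and C9. Its partner `[CH2:4]=[C:3](Cl)C=O` carries chlorine and the aldehyde group on C3, next to the methylene carbon C4. Written with labels, the step is `Cl[C:8]([CH:5]=[CH2:1])=[CH2:9].O=C[C:3](Cl)=[CH2:4]>>O=C[C@@:3]1(Cl)[CH2:9][C:8](Cl)=[CH:5][CH2:1][CH2:4]1`. Two bonds form: C1-C4 is a new bond between two methylene ends, and C9-C3 is a new bond to the carbon that bears both substituents. Within the diene, C1-C5 drops to a single bond, C8-C9 drops to a single bond, and C5-C8 rises to a double bond. In the partner, C4-C3 drops to a single bond. The product `O=C[C@]1(Cl)CCC=C(Cl)C1` is a cyclohexene with a chlorine on its double bond and a carbon bearing chlorine and the aldehyde group.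

The saddle point and the minima on both sides were optimised at B3LYP-D3(BJ)/def2-SVP; every other level is a single point on those structures. A convention is needed for the energies: unless something else is named, an energy here is an electronic energy at B3LYP-D3(BJ)/def2-SVP in the gas phase, and a barrier is counted from the separated molecules. How high is the barrier, and what does each of the other levels do to it?

The shifts come before the barriers. With the dispersion term left off and another basis set, set against B3LYP-D3(BJ)/def2-SVP, B3LYP/6-31G(d)//B3LYP-D3(BJ)/def2-SVP raises the barrier, counted from the separated molecules, by 9.2 kcal/mol, both in electronic energy in the gas phase. With only the basis set exchanged, set against B3LYP-D3(BJ)/def2-SVP, B3LYP-D3(BJ)/def2-TZVP//B3LYP-D3(BJ)/def2-SVP raises the barrier, counted from the separated molecules, by 3.1 kcal/mol, both in electronic energy in the gas phase. For the next level, set against B3LYP-D3(BJ)/def2-SVP, M06-2X/def2-TZVP//B3LYP-D3(BJ)/def2-SVP raises the barrier, counted from the separated molecules, by 6.1 kcal/mol, both in electronic energy in the gas phase. For the remaining one, set against B3LYP-D3(BJ)/def2-SVP, PBE0-D3(BJ)/def2-SVP//B3LYP-D3(BJ)/def2-SVP lowers the barrier, counted from the separated molecules, by 1.9 kcal/mol, both in electronic energy in the gas phase.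

Now the barriers themselves: keeping the structures of the saddle point and of the minima on both sides as B3LYP-D3(BJ)/def2-SVP gave them, the barrier in electronic energy above the separated molecules in the gas phase is 9.9 kcal/mol at B3LYP-D3(BJ)/def2-SVP, 19.1 kcal/mol at B3LYP/6-31G(d), 13.1 kcal/mol at B3LYP-D3(BJ)/def2-TZVP, 16.0 kcal/mol at M06-2X/def2-TZVP and 8.1 kcal/mol at PBE0-D3(BJ)/def2-SVP.

What does the step release? At the geometry's own level the calculation gives a -48.7 kcal/mol reaction energy in electronic energy between the separate, relaxed molecules of the two sides at B3LYP-D3(BJ)/def2-SVP in the gas phase. The single points then yield a -40.2 kcal/mol reaction energy in electronic energy between the separate, relaxed molecules of the two sides at B3LYP/6-31G(d)//B3LYP-D3(BJ)/def2-SVP in the gas phase and a -41.2 kcal/mol reaction energy in electronic energy between the separate, relaxed molecules of the two sides at B3LYP-D3(BJ)/def2-TZVP//B3LYP-D3(BJ)/def2-SVP in the gas phase. The two remaining levels bring a -47.5 kcal/mol reaction energy in electronic energy between the separate, relaxed molecules of the two sides at M06-2X/def2-TZVP//B3LYP-D3(BJ)/def2-SVP in the gas phase and a -58.8 kcal/mol reaction energy in electronic energy between the separate, relaxed molecules of the two sides at PBE0-D3(BJ)/def2-SVP//B3LYP-D3(BJ)/def2-SVP in the gas phase.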